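`COc1ccccc1[B@@H-:9](C)[N+:5](C)=[CH2:1]>>COc1ccccc1[B:9](C)[N:5](C)[CH3:1]`

`C[B@@H-:9](C1OCCO1)[N+:5](C)=[CH2:1]>>C[B:9](C1OCCO1)[N:5](C)[CH3:1]`

One class holds both reactions shown: taken from left to right as drawn, either one is a hydride shift from boron to carbon in the Lewis adduct of a borane and an imine.

Same core in both reactions: B9 carries a methyl group and is bonded to N5, and N5 carries a methyl group of its own. On the left-hand side B9 also holds H9, which gives it four bonds and a formal minus charge, while N5 has a formal plus charge and a double bond to C1, a methylene end. On the right-hand side there are no formal charges: B9 has three bonds, and C1 is a methyl carbon on N5 with H9 on it. The new bond is H9-C1. B9-H9 breaks, and C1-N5 drops to a single bond.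

The one group that is changed is the remaining group on B9. In the 2-methoxyphenyl member it is a benzene ring bonded to B9 through a ring carbon, with the methoxy group on the neighbouring ring carbon. In the 1,3-dioxolan-2-yl member it is a saturated ring bonded to B9 through the carbon between its two oxygens. On both sides of each reaction that group sits on B9 itself, one of the atoms whose bonds change.

Both reaction energies are defined alike: the difference between the reactant and the product, each at its lowest located minimum, with the left-hand side subtracted; neither kind of energy has structures of its own: structures and harmonic frequencies are those of B3LYP-D3(BJ)/def2-SVP; lower means more negative or less positive, and a lower member is named only where the two differ by more than 1.0 kcal/mol; what is compared throughout is the reaction energy at B3LYP-D3(BJ)/def2-SVP in the gas phase; free energy is meant at 298.15 K, with each molecule as an ideal gas at 1 atm. The reaction energies in electronic energy are -32.6 kcal/mol (the 2-methoxyphenyl member) and -26.7 kcal/mol (the 1,3-dioxolan-2-yl member); the 2-methoxyphenyl member's reaction energy is the lower of the two, by 5.9 kcal/mol. The 2-methoxyphenyl member has a reaction energy of -31.1 kcal/mol in free energy, the 1,3-dioxolan-2-yl member one of -26.3 kcal/mol; the two differ by 4.8 kcal/mol, with the 2-methoxyphenyl member the lower. Run the 1,3-dioxolan-2-yl member's reaction forwards and the 2-methoxyphenyl member's backwards, on paper: the energy of that exchange is the 1,3-dioxolan-2-yl member's reaction energy less the 2-methoxyphenyl member's. On going from electronic energy to free energy the reaction energy of the 2-methoxyphenyl member shifts by +1.5 kcal/mol, the one of the 1,3-dioxolan-2-yl member by +0.4 kcal/mol: the difference goes from +5.9 kcal/mol to +4.8 kcal/mol, a change of 1.1 kcal/mol. From 80 reactions of this class 115 pairs were formed and counted: the median shift of a reaction energy is 2.0 kcal/mol in size, the median change of a difference 0.6 kcal/mol; eight in ten differences change by 1.2 kcal/mol or less; of 79 pairs with a lower member in electronic energy, that member is still the lower in free energy in 63, the other one in none, and the call is too close in 16; that count includes this pair. For a pair of the class that was not counted, take the difference in free energy to be its value in electronic energy: within 1.2 kcal/mol of that value eight times out of ten; of the 79 ranked pairs the ranking survives in 63; single reaction energies are shifted at least twice as much, 2.0 kcal/mol against 0.6 kcal/mol in the median; the counts compare one setting with the other and give no verdict on the harmonic treatment. The rule, applied to this pair, misses by 1.1 kcal/mol, within the 1.2 kcal/mol allowed; in electronic energy as in free energy, the lower reaction energy belongs to the 2-methoxyphenyl member.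

How often such an estimate holds was counted on some computed cases of the class; for further cases it may hold less often.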